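How much of the new ring stands at the saddle point of this step?

The reaction as drawn is `COc1ccc(/[C:4](C)=[S+:5]/[O-:6])cc1.FC(F)(F)[C:2]#[CH:8]>>COc1ccc([C@:4]2(C)[S:5][O:6][CH:8]=[C:2]2C(F)(F)F)cc1`. The step drawn here, read from left to right, is a 1,3-dipolar cycloaddition of a sulfine (a thiocarbonyl oxide) to an alkyne. Partner A is `COc1ccc(/[C:4](C)=[S+:5]/[O-:6])cc1`, which bears C4, S5 and O6, and partner B is `[CH:8]#[C:2]C(F)(F)F`, which bears C2 and C8.

What do the structures demand? In partner A, C4 carries a methyl group and an aryl ring with a methoxy group. It is doubly bonded to S5, which carries O6, with a formal positive charge on S5 and a formal negative charge on O6. In partner B, C2 carries the trifluoromethyl group and C8 a hydrogen. Two bonds form, C4-C2 and O6-C8, so a ring of five atoms closes: C4, S5, O6, C8, C2. C4-S5 drops to a single bond, and the triple bond C2-C8 ends as a double bond.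

How long are the new contacts at the saddle point? The optimised structure, with a single imaginary frequency of 407i cm-1, has C4-C2 at 2.42 Å and O6-C8 at 1.97 Å at the transition state. The ends of those bonds appear in the product, with C4-C2 measuring 1.53 Å at the product end of the path and O6-C8 measuring 1.34 Å.

How far has each new bond come? By bond order is meant the Wiberg bond order in the IAO basis, by charge the IAO charge, at B3LYP-D3(BJ)/def2-SVP. C4-C2 stands at 24% of its change in bond order at the transition state, and O6-C8 stands at 33% of its change in bond order.

And the three bonds present in the partners from the outset? At the same point the calculation has a C4-S5 bond order of 1.28, a C2-C8 bond order of 2.45 and an S5-O6 bond order of 1.10.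

Where does this structure lie between reactants and product? The two forming bonds have made 28% of their change in bond order on average, and the saddle point is early. The path runs in one stage, with a synchronicity of 0.84 at the transition state.

Which partner gives electrons to the other? Of the two frontier orbital pairings, the gap from the HOMO of partner B to the LUMO of partner A at B3LYP-D3(BJ)/def2-SVP, 6.7 eV, is larger than the gap from the HOMO of partner A to the LUMO of partner B at B3LYP-D3(BJ)/def2-SVP, 5.4 eV. In the saddle-point structure, partner A has given up 0.11 e of charge at the transition state, and partner B has taken up 0.11 e of charge at the transition state.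

How high is the climb, and where does it end? Unless something else is named, an energy here is an enthalpy at PBE0-D3(BJ)/def2-SVP on geometries from B3LYP-D3(BJ)/def2-SVP in the gas phase, and a barrier is counted from the separated molecules. For the climb, the calculation gives a barrier in enthalpy above the separated molecules at PBE0-D3(BJ)/def2-SVP//B3LYP-D3(BJ)/def2-SVP in the gas phase that comes to 6.3 kcal/mol. For the end of the step, the same treatment gives a reaction energy in enthalpy between the separate, relaxed molecules of the two sides at PBE0-D3(BJ)/def2-SVP//B3LYP-D3(BJ)/def2-SVP in the gas phase that comes to -68.1 kcal/mol. The def2-SVP basis is too small for the bonds of oxidised sulfur. For steps of this kind the more reliable ωB97M-V/def2-TZVP puts the barrier about 11 kcal/mol higher than PBE0-D3(BJ)/def2-SVP does. For steps of this kind ωB97M-V/def2-TZVP puts the reaction energy about 19 kcal/mol higher than PBE0-D3(BJ)/def2-SVP does, which would make it about -49 kcal/mol in enthalpy for this step.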